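The first thought on seeing these structures goes to the two ends of a three-atom unit and the two carbons of a triple bond: `c1ccc([C:6]#[N+:7][CH2-:9])cc1.COC(=O)C[C:1]#[CH:3]>>COC(=O)C[C:1]1=[CH:3][CH2:9][N:7]=[C:6]1c1ccccc1`. The step drawn here, read from left to right, is a 1,3-dipolar cycloaddition of a nitrile ylide to an alkyne. Partner A is `[CH2-:9][N+:7]#[C:6]c1ccccc1`, which bears C6, N7 and C9, and partner B is `[CH:3]#[C:1]CC(=O)OC`, which bears C1 and C3.

In partner A as drawn, C6 carries the phenyl ring and is triply bonded to N7, which bears the formal positive charge. N7 is joined to the methylene end C9, which bears the formal negative charge. In partner B, C3 is the terminal carbon of the triple bond, and C1 carries a methylene group that leads to the ester group. Two bonds form, C6-C1 and C9-C3. The product as drawn holds a five-membered ring, in which C1 and C3 share a double bond and C6 and N7 share another.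

The forecaster reasoned, probably mistakenly, that C9 would carry the largest share of the highest occupied orbital, a share that in such a nitrile ylide is usually placed on C6. The forecaster judged, probably also mistakenly, that C6 would be the electrophilic end of the dipole, though that carbon usually acts as the nucleophilic end. The forecaster assumed that the methylene group would insulate the triple bond from the ester group. On those premises, the forecaster expected the electrostatic and orbital match to favour early growth of the bond from C9 to the terminal carbon C3. C9-C3 should therefore be the shorter of the two forming bonds at the transition state. C6-C1 should lag behind, since it joins the internal alkyne carbon to the carbon that bears the phenyl group. The forecaster reasoned that a nitrile ylide would be a high-energy dipole. The forecaster expected a strongly exothermic closure of the ring. The transition state should then be reached early, with both forming bonds still long and the dipole only gently bent. The forecaster reasoned that the energetic dipole would lower the barrier, while the unactivated alkyne would raise it. The forecaster concluded with one value for the barrier and one distance for each forming bond.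

The optimised saddle point has a single imaginary frequency of 375i cm-1. That structure shows C6-C1 at 2.44 Å at the transition state, and the forecast of 2.60 Å for C6-C1 came out 0.16 Å too long. It also shows C9-C3 at 2.46 Å, and the forecast of 2.25 Å for C9-C3 came out 0.21 Å too short. Set side by side, C6-C1 at the transition state, 2.44 Å, and C9-C3, 2.46 Å, are about the same. In the ring at the other end of the path, the calculation has C6-C1 at 1.49 Å at the product end of the path and C9-C3 at 1.50 Å.

The next question is how far these bonds have come. Bond orders are Wiberg bond orders in the IAO basis and charges are IAO charges, at B3LYP-D3(BJ)/def2-SVP. The saddle point carries a C6-C1 bond order of 0.20 at the transition state and a C9-C3 bond order of 0.22. On average the two forming bonds stand at 20% of their change in bond order. The blind forecast that the transition state would be early holds: this is an early transition state. C9-C3 and C6-C1 are about equally far along at the transition state, and along the path the bonds change in one stage. Inside the partners, the calculation gives a C1-C3 bond order of 2.65 at the transition state and a C9-N7 bond order of 1.46. Between them, partner A has given up 0.11 e of charge at the transition state, and partner B has taken up 0.11 e of charge at the transition state.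

The energies remain. Unless something else is named, an energy here is a free energy (low modes after Grimme, 1 M) at ωB97M-V/def2-TZVP on geometries from B3LYP-D3(BJ)/def2-SVP in the gas phase and a barrier is counted from the complex of the two partners. Reaching the saddle-point shapes takes 11.3 kcal/mol of electronic energy to distort partner A into its transition-state shape at B3LYP-D3(BJ)/def2-SVP in the gas phase and 7.1 kcal/mol of electronic energy to distort partner B into its transition-state shape at B3LYP-D3(BJ)/def2-SVP in the gas phase. Once the partners are distorted, the calculation finds an electronic interaction energy of -16.5 kcal/mol between the two distorted partners at the transition state at B3LYP-D3(BJ)/def2-SVP in the gas phase. For the whole step it yields a reaction energy of -81.8 kcal/mol between the minima at the two ends of the path, in free energy (low modes after Grimme, 1 M) at ωB97M-V/def2-TZVP//B3LYP-D3(BJ)/def2-SVP in the gas phase.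

The climb to the saddle point comes last. One set of structures, the saddle point and the minima on both sides as optimised at B3LYP-D3(BJ)/def2-SVP, gives a barrier in free energy (low modes after Grimme, 1 M) above the complex of the two partners in the gas phase of 13.5 kcal/mol at B3LYP-D3(BJ)/def2-SVP, 12.9 kcal/mol at B3LYP-D3(BJ)/6-31G(d), 12.1 kcal/mol at PBE0-D3(BJ)/def2-TZVP, 16.2 kcal/mol at ωB97X-D/def2-TZVP and 15.1 kcal/mol at ωB97M-V/def2-TZVP. The blind forecast of 15.0 kcal/mol for the barrier in free energy (low modes after Grimme, 1 M) above the complex of the two partners at ωB97M-V/def2-TZVP//B3LYP-D3(BJ)/def2-SVP in the gas phase came out 0.1 kcal/mol too low, which counts as a hit.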